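In `C/[CH:2]=[N+:6](/C)[O-:1].C/[N:9]=[CH:5]/CC(F)F>>C[C@H:2]1[N:6](C)[O:1][C@H:5](CC(F)F)[N:9]1C`, methyl groups sit on C2, N6 and N9. C2 also bears a hydrogen. C5 bears a hydrogen and a methylene, and that methylene leads on to a difluoromethyl group.

As drawn, from left to right, this step is a 1,3-dipolar cycloaddition of a nitrone to an imine.

What is each molecule on the left? One is the nitrone: C2 is double-bonded to N6, which carries a formal positive charge, and O1, bound to N6, carries a formal negative charge. The other is the imine, with N9 double-bonded to C5 and no formal charges.

What stands on the right? One neutral molecule, a five-membered ring with three heteroatoms, running C2, N6, O1, C5, N9 and back to C2. C2 and C5 are both drawn as stereocentres with a defined configuration.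

Which bonds are new? Two bonds form: C2-N9 joins the carbon of the nitrone to the nitrogen of the imine, and O1-C5 joins the oxygen of the nitrone to the carbon of the imine.

What is gone? Both double bonds: C2-N6 drops to a single bond, and N9-C5 drops to a single bond. The formal charges on N6 and O1 are gone as well.

All energies are electronic energies in the gas phase; the two levels differ in how the energy is computed, not in the structures: the geometries are those of B3LYP-D3(BJ)/def2-SVP; each reaction energy is taken between the separate, relaxed molecules of the two sides.

At B3LYP-D3(BJ)/def2-SVP this step's reaction energy is -22.1 kcal/mol; at B3LYP-D3(BJ)/def2-TZVP it is -13.0 kcal/mol, a shift of +9.1 kcal/mol.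

Among the 73 steps counted for this class, the shift has a median of +7.7 kcal/mol, eight of ten from +6.9 kcal/mol to +9.6 kcal/mol; this step, one of those counted, lies inside that span.

For a further step in this class, add 7.7 kcal/mol to its reaction energy at B3LYP-D3(BJ)/def2-SVP to estimate the one at B3LYP-D3(BJ)/def2-TZVP, give or take 1.9 kcal/mol (how far that span reaches from its median); the margin tells how well the one level can stand in for the other in this class, not how accurate either is.

This step by the rule: -22.1 kcal/mol plus 7.7 kcal/mol comes to -14.4 kcal/mol; at B3LYP-D3(BJ)/def2-TZVP the calculation gives -13.0 kcal/mol; the difference, 1.4 kcal/mol, is inside the margin. B3LYP-D3(BJ)/def2-TZVP puts this step's reaction energy too high: on the same geometries ωB97M-V/def2-TZVP gives -24.3 kcal/mol.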